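How high is the barrier for `CO[C@@H:8]1[C:7](=O)[CH:4]=[C:9]1c1ccccc1F>>CO/[CH:8]=[C:9](\c1ccccc1F)[CH:4]=[C:7]=O`, and which bonds have to change on the way there?

Start with the bonds. C7-C8 breaks, and it is the one bond that is lost outright. No bond forms between atoms that were unbonded. The other three bonds stay in place and change their order: C7-C4 rises to a double bond, C9-C8 rises to a double bond, and C4-C9 drops to a single bond.

Now look at the reactant. It is a cyclobutenone, a four-membered ring of C7, C4, C9 and C8. The carbonyl group sits on C7, a hydrogen on C4, an ortho-fluorophenyl group on C9, and a methoxy group and a hydrogen on C8, which is the one stereocentre as drawn. The ring's double bond is C4-C9.

Opening the ring leaves a chain of the same four carbons, C8, C9, C4, C7, whose two ends were bonded to each other in the reactant. At one end, C7 stands between its oxygen and C4 with a double bond to each. That unit is a ketene. At the other end, C8 has become a doubly bonded carbon that keeps its hydrogen and its methoxy group, and the stereocentre is gone. As drawn, the methoxy oxygen and the aryl group stand on the same side of the double bond between C9 and C8. Every atom of the reactant is still there in the product: this is an isomerisation of one molecule, and nothing joins or leaves. The two drawings fix the ends of the step, and the height of the barrier between them is what the calculation has to supply.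

No structure was relaxed in a solvent: each number there rests on single points at the gas-phase geometries and is set against the gas phase; energies are electronic, at B3LYP-D3(BJ)/def2-SVP, the barrier counted from the minimum at the reactant end of the path; 0.5 kcal/mol or less counts as about the same. For this ring opening the calculation finds a barrier of 23.1 kcal/mol in the gas phase. Acetonitrile raises the barrier by 1.2 kcal/mol in the conductor-like model and raises it by 1.4 kcal/mol in SMD. Toluene raises the barrier by 0.7 kcal/mol in the conductor-like model and raises it by 1.0 kcal/mol in SMD. Acetonitrile and toluene leave the barrier about where the other does, 0.5 kcal/mol apart, both in the conductor-like model. By charge is meant the IAO charge. The labelled atoms are the ring carbons as drawn, with C7 the carbonyl carbon, C8 the carbon bearing the methoxy group, C9 the carbon bearing the aryl group and C4 the carbon bearing a hydrogen between C7 and C9; at them C7-C8 breaks, C7-C4 and C9-C8 rise to double bonds, and C4-C9 drops to a single bond. At the transition state the labelled atoms bear about as much charge, signs aside, as at the reactant end of the path. Take 100 steps computed alike whose labelled atoms bear about as much charge, signs aside, at the transition state: acetonitrile in the conductor-like model lowers the barrier in 48 of them, leaves it about the same in 35 and raises it in 17; this step is among the 17 with the higher barrier; in SMD acetonitrile raises this step's barrier.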